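Take the reaction as drawn, `CCC(=O)[C:6]1=[CH:3][C:2](=O)[C@H:4]1Cl>>CCC(=O)/[C:6]([CH:3]=[C:2]=O)=[CH:4]/Cl`, and start with what sits on the reacting atoms. The reactant has a four-membered ring. Walk round it: C6, C3, C2, C4, and back to C6. What does each atom carry? C2 is a ketone carbon with its oxygen. Its neighbour C4 carries one hydrogen and the chlorine, and it is drawn as a stereocentre. C6 carries the propanoyl group and is double-bonded to C3, and C3 carries one hydrogen.

Now look at the right-hand side. C2 and its oxygen have become a ketene end, and C3 links that end to C6. C4 is now a vinyl carbon, double-bonded to C6 and still carrying its chlorine. The propanoyl group stays on C6. No hydrogen moves, and nothing enters or leaves: one molecule goes to one molecule.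

As drawn, from left to right, this step is an electrocyclic ring opening of a cyclobutenone to a vinylketene.

Which bonds change? C2-C4 breaks. C2-C3 rises to a double bond, and so does C6-C4. C3-C6 drops to a single bond.

What would you expect from these structures alone? A forecaster saw only the drawings and the bonds that change. The forecaster reasoned that opening the four-membered ring would pay from the very start of the path, and that the transition state should therefore come early. It reasoned that the propanoyl group would spread out the developing pi density a little. It thought that the chlorine would weakly stabilise the stretched bond. The forecaster concluded that the barrier should lie under that of a bare cyclobutenone, and that a sigma bond broken in a twist would still have to be paid for. The forecaster assumed that bond breaking and pi reorganisation would run in step, so the path should have one stage.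

Two conventions come in here. Unless something else is named, an energy here is an electronic energy at B3LYP-D3(BJ)/def2-SVP in the gas phase, and a barrier is counted from the minimum at the reactant end of the path. Charges are IAO charges and bond orders are Wiberg bond orders in the IAO basis.

Now walk along the path from the reactant end. What is there to look at? The bond to watch is C2-C4, the link between the ketone carbon and the carbon bearing the chlorine. At each stop you read its length and its bond order, and you note the energy beside them.

Take a stop on the climb: at 28% of the stretch of the path in which the bonds change the electronic energy at B3LYP-D3(BJ)/def2-SVP in the gas phase is 23.8 kcal/mol above the minimum at the reactant end of the path, with C2-C4 at 1.90 Å (bond order 0.68).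

Where does the transition state lie? The transition state lies at 53% of the stretch of the path in which the bonds change. Stay at that spot and look at the same bond: at 53% of the stretch of the path in which the bonds change the electronic energy at B3LYP-D3(BJ)/def2-SVP in the gas phase is 31.0 kcal/mol above the minimum at the reactant end of the path, with C2-C4 at 2.12 Å (bond order 0.41). The blind forecast that the transition state would be early does not hold: judged by how far the bond changes have come, the transition state is central.

How high is that saddle point? Its climb comes out as a barrier in electronic energy above the minimum at the reactant end of the path at B3LYP-D3(BJ)/def2-SVP in the gas phase that comes to 31.0 kcal/mol. Beside it stands a barrier in electronic energy above the minimum at the reactant end of the path at ωB97M-V/def2-TZVP//B3LYP-D3(BJ)/def2-SVP in the gas phase that comes to 34.4 kcal/mol. As for the height, the blind forecast of 27.0 kcal/mol for the barrier in electronic energy above the minimum at the reactant end of the path at B3LYP-D3(BJ)/def2-SVP in the gas phase lies 4.0 kcal/mol under the calculated value.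

Past the saddle point there is one more place to stop, and you ask the same questions there. Look once more at the breaking bond: at 100% of the stretch of the path in which the bonds change the electronic energy at B3LYP-D3(BJ)/def2-SVP in the gas phase is 16.0 kcal/mol above the minimum at the reactant end of the path, with C2-C4 at 2.51 Å (bond order 0.10).

The point at 100% of that stretch is not the path's end: its energy stands 25.2 kcal/mol above the minimum at the product end of the path. The whole step comes with a reaction energy of -9.2 kcal/mol in electronic energy between the minima at the two ends of the path at B3LYP-D3(BJ)/def2-SVP in the gas phase.

And how many stages does the path run in? The blind forecast that the path would run in one stage holds: the path has a single stage.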